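On the left of `Fc1c(F)c(F)c([N+:8](=[CH2:3])[CH-:2]/[CH:10]=[CH:9]\[CH3:4])c(F)c1F>>Fc1c(F)c(F)c([N:8]([CH3:3])/[CH:2]=[CH:10]\[CH:9]=[CH2:4])c(F)c1F`, N8 bears a formal positive charge, a double bond to the methylene carbon C3, a single bond to C2, and a pentafluorophenyl ring. The ring carbon bonded to N8 carries no fluorine, and the other five ring carbons each carry one. C2 bears one hydrogen and the formal negative charge. C2 is joined to C10, and C9-C10 is a double bond. C9 and C10 each carry one hydrogen. C9 also bears the methyl carbon C4, and H4 is one of the three hydrogens on C4.

The step drawn here, read from left to right, is a [1,6] shift of hydrogen from a methyl group, cis to the dipole on the far carbon of the vinyl group, to the methylene end of a vinyl azomethine ylide, giving an N-methyl-1-aminodiene.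

How are the two reacting carbons connected? Four atoms stand between C3 and C4 along the chain: N8, C2, C10 and C9.

Which bonds to hydrogen change? H4-C4 breaks and H4-C3 forms.

What happens along the carbon chain? C4-C9 rises to a double bond, C9-C10 drops to a single bond, and C10-C2 rises to a double bond.

What happens at the nitrogen? N8-C3 drops to a single bond, and the product as drawn has no formal charge on N8 or C2.

What does each reacting carbon bear in the product? C3 is a methyl carbon on N8, with three hydrogens. C4 is a terminal methylene carbon with two hydrogens, at the end of the diene that has N8 on C2.

Harmonic frequencies, geometries and energies all come from B3LYP-D3(BJ)/def2-SVP, gas phase; both barriers are heights above the reactant at its lowest located minimum; throughout this class one molecule passes through the saddle point. The energy that vibrations keep at absolute zero, the zero-point energy, differs between starting point and saddle point: that difference is added to the electronic barrier. This step's barrier: 3.8 kcal/mol in electronic energy, 2.7 kcal/mol with zero-point energy; the correction is -1.1 kcal/mol. -1.6 kcal/mol is the median correction over 127 of the class's steps, and -2.1 kcal/mol to -1.2 kcal/mol holds four in five of them; the step told here lies over that range. An estimate for a further step of the class: its electronic barrier with 1.6 kcal/mol taken off, give or take 0.5 kcal/mol; at least four counted steps in five bear that out. What the median correction gives here, 2.2 kcal/mol, misses the computed 2.7 kcal/mol by 0.5 kcal/mol: inside the margin; the margin is the longer of that range's two sides from the median, so a step beyond the end nearer the median can still lie inside it.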